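The azide `N#CC[N:5]=[N+:7]=[N-:3]` carries a cyanomethyl group on N5, while N3 is its bare terminal nitrogen and N7 sits between the two. The alkene `[CH2:9]=[CH:1]CC#N` carries a cyanomethyl group on C1, and C9 is the unsubstituted methylene end. In both molecules one methylene unit separates the cyano group from the reacting atoms.

Which bonds must change? N5-C9 forms and N3-C1 forms, giving the ring of `N#CC[C@H]1CN(CC#N)N=N1`. The reacting atoms make up a ring of five atoms at the transition state.

How high should the climb be? The forecaster reasoned that the cyano groups would act only through their methylene spacers, and that their pull on the two partners would cancel. It reasoned that the pair should behave like a plain alkyl azide meeting a plain terminal alkene, so it expected the barrier of such an unactivated addition.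

How much energy should be released? The forecaster argued that trading a carbon-carbon double bond and part of the azide's multiple bonding for two new single bonds should release energy. It expected a release below that of an alkyne addition.

An energy needs its convention, and here what follows is electronic energy at ωB97M-V/def2-TZVP on geometries from B3LYP-D3(BJ)/def2-SVP in the gas phase wherever nothing else is named, with each barrier counted from the separated molecules. For the saddle point the calculation gives a barrier in electronic energy above the separated molecules at ωB97M-V/def2-TZVP//B3LYP-D3(BJ)/def2-SVP in the gas phase that comes to 17.0 kcal/mol. On the height of the climb, the blind forecast of 20.0 kcal/mol for the barrier in electronic energy above the separated molecules at ωB97M-V/def2-TZVP//B3LYP-D3(BJ)/def2-SVP in the gas phase came out 3.0 kcal/mol too high.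

Between the two sides the result is a -34.1 kcal/mol reaction energy in electronic energy between the separate, relaxed molecules of the two sides at ωB97M-V/def2-TZVP//B3LYP-D3(BJ)/def2-SVP in the gas phase. The blind forecast of -26.0 kcal/mol for the reaction energy in electronic energy between the separate, relaxed molecules of the two sides at ωB97M-V/def2-TZVP//B3LYP-D3(BJ)/def2-SVP in the gas phase came out 8.1 kcal/mol too high.

From where else can the same saddle point be counted? The two partners form a complex on their approach, and this second starting point yields a barrier in electronic energy above the complex of the two partners at ωB97M-V/def2-TZVP//B3LYP-D3(BJ)/def2-SVP in the gas phase that comes to 23.6 kcal/mol. At the level of the geometries themselves, counted from the complex of the two partners the barrier in electronic energy at B3LYP-D3(BJ)/def2-SVP in the gas phase is 8.9 kcal/mol higher than counted from the separated molecules. One caution: in a basis of this size each partner borrows the other's basis functions once the two are close, which lowers the complex and the transition state by a few kcal/mol against the separated molecules (basis-set superposition).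

What do other levels make of the same geometries? Set side by side, on the geometries optimised at B3LYP-D3(BJ)/def2-SVP, the saddle point's and those of the minima on both sides, the barrier in electronic energy above the separated molecules in the gas phase comes to 10.6 kcal/mol at B3LYP-D3(BJ)/def2-SVP, 16.7 kcal/mol at B3LYP/6-31G(d), 15.4 kcal/mol at M06-2X/6-311+G(d,p), 16.3 kcal/mol at ωB97X-D/6-311+G(d,p) and 17.0 kcal/mol at ωB97M-V/def2-TZVP. Against the geometry's own level, in electronic energy in the gas phase, the change from B3LYP-D3(BJ)/def2-SVP to B3LYP/6-31G(d)//B3LYP-D3(BJ)/def2-SVP raises the barrier, counted from the separated molecules, by 6.0 kcal/mol. For the next functional, in electronic energy in the gas phase, the change from B3LYP-D3(BJ)/def2-SVP to M06-2X/6-311+G(d,p)//B3LYP-D3(BJ)/def2-SVP raises the barrier, counted from the separated molecules, by 4.8 kcal/mol. Finally, in electronic energy in the gas phase, the change from B3LYP-D3(BJ)/def2-SVP to ωB97X-D/6-311+G(d,p)//B3LYP-D3(BJ)/def2-SVP raises the barrier, counted from the separated molecules, by 5.6 kcal/mol.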